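The forecaster thought of the ester bridge as soon as it saw the structures. The step as drawn runs `CO[C:4]1=[C:2](C)[C@H:1]2[C:8](C)=[CH:11][C@@H:9]1[O:3][C:7]2=O>>CO[c:4]1[cH:9][cH:11][c:8](C)[cH:1][c:2]1C.O=[C:7]=[O:3]`. As drawn, from left to right, this step is a retro-Diels-Alder loss of carbon dioxide from the bicyclic adduct of a 2-pyrone and an alkyne.

Start with the drawing and follow the labels. The six-membered carbon ring runs C1, C2, C4, C9, C11, C8 and back to C1. C2 and C4 share a double bond, and so do C8 and C11. A methoxy group stands on C4, and methyl groups stand on C2 and C8. C1, C9 and C11 each carry one hydrogen, on both sides of the arrow. C1 and C9 are the two bridgeheads. Across them runs a bridge of two atoms: the carbonyl carbon C7 on C1 and the ester oxygen O3 on C9, with C7 and O3 bonded to each other. On the right-hand side the same six carbons make a benzene ring that keeps all three substituents, and C7 and O3 have left with the carbonyl oxygen as carbon dioxide. So two bonds have to go: C1-C7 breaks and C9-O3 breaks. No carbon of the ring leaves, O3-C7 rises from a single to a double bond, and the rest is a shuffle of double bonds inside the ring.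

The forecaster reasoned that both bonds would go in one event. It argued that a new benzene ring and a molecule of carbon dioxide would release a great deal of energy. That should place the transition state early, with both bonds stretched only in moderation. The forecaster judged that the bicyclic frame would make the two bonds easy to break. It reasoned that the growing benzene ring should ease the barrier further. It thought that the methoxy and methyl groups should help with any partial positive charge in the ring. The forecaster thought C9-O3 the weaker and more polar of the two bonds. To the forecaster C1-C7 was an ordinary carbon-carbon bond to a carbonyl carbon. The forecaster expected both bonds to stretch to a similar degree. It expected C1-C7 to end up slightly the longer of the two.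

Now to the saddle point, beginning with the carbon-carbon bond. The optimised structures carry C1-C7 at 1.54 Å at the reactant end of the path and C1-C7 at 1.70 Å at the transition state. The forecast of 2.20 Å for C1-C7 came out 0.50 Å too long.

The carbon-oxygen bond comes next. Its two points on the path are C9-O3 at 1.46 Å at the reactant end of the path and C9-O3 at 1.93 Å at the transition state. The forecast of 2.10 Å for C9-O3 came out 0.17 Å too long. The guess that C1-C7 would end up the longer of the two bonds did not hold.

Bond orders are the next thing to read. By bond order is meant the Wiberg bond order in the IAO basis, by charge the IAO charge, at B3LYP-D3(BJ)/def2-SVP. How much of each breaking bond is left at the saddle point? The calculation has a C1-C7 bond order of 0.71 at the transition state and a C9-O3 bond order of 0.45. The two double bonds of the drawn ring carry a C8-C11 bond order of 1.67 and a C2-C4 bond order of 1.58. On the C1 side of the ring stand a C1-C8 bond order of 1.06 and a C1-C2 bond order of 1.06. On the C9 side stand a C11-C9 bond order of 1.18 and a C9-C4 bond order of 1.14. The departing fragment shows an O3-C7 bond order of 1.37.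

How far along is the step at that point? C1-C7 has covered 23% of the way to its product bond order, and C9-O3 has covered 50% of the way to its product bond order. On average the two breaking bonds stand at 36% of their change in bond order. At the transition state, C1-C7 is less advanced than C9-O3. The blind forecast that the transition state would be early holds: this is an early transition state.

That leaves the energy of the step. The setting, unless another is named: electronic energy, ωB97M-V/def2-TZVP//B3LYP-D3(BJ)/def2-SVP, the gas phase, with a barrier measured from the minimum at the reactant end of the path. The step comes with a reaction energy of -47.3 kcal/mol between the minima at the two ends of the path, in electronic energy at ωB97M-V/def2-TZVP//B3LYP-D3(BJ)/def2-SVP in the gas phase.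

A synthetic chemist asks about solvent next. Going from the gas phase to a conductor-like polarizable continuum model of acetonitrile at B3LYP-D3(BJ)/def2-SVP, in electronic energy, lowers the barrier, counted from the reactant at its lowest located minimum, by 2.1 kcal/mol. Going from the gas phase to a conductor-like polarizable continuum model of toluene at B3LYP-D3(BJ)/def2-SVP, in electronic energy, lowers the barrier, counted from the reactant at its lowest located minimum, by 1.1 kcal/mol.

Now the climb itself, across the methods on hand. Keeping the structures of the saddle point and of the minima on both sides as B3LYP-D3(BJ)/def2-SVP gave them, the barrier in electronic energy above the minimum at the reactant end of the path in the gas phase is 14.4 kcal/mol at B3LYP-D3(BJ)/def2-SVP, 19.7 kcal/mol at M06-2X/def2-TZVP, 17.9 kcal/mol at PBE0-D3(BJ)/def2-SVP, 17.7 kcal/mol at ωB97X-D/6-311+G(d,p) and 19.2 kcal/mol at ωB97M-V/def2-TZVP. The blind forecast of 22.0 kcal/mol for the barrier in electronic energy above the minimum at the reactant end of the path at ωB97M-V/def2-TZVP//B3LYP-D3(BJ)/def2-SVP in the gas phase came out 2.8 kcal/mol too high.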